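Start with what you can read straight off the drawing: `C[c:3]1o[c:1](C)[cH:4][cH:2]1.c1coc([CH:7]=[O:8])n1>>C[C@@:3]12O[C@@:1](C)([CH:4]=[CH:2]1)[O:8][C@H:7]2c1ncco1`. On the left stands a five-membered ring with one oxygen in it. Each of the two carbons bonded to that oxygen, C1 and C3, carries a methyl group, while C2 and C4 each carry a hydrogen and are bonded to each other. The second molecule offers C7, which holds one hydrogen and is double-bonded to O8. C7 is also attached to a second five-membered ring, at the carbon between that ring's oxygen and its nitrogen.

What has to change to reach the right-hand side? C3-C7 forms and C1-O8 forms, so both methyl-bearing carbons become part of a new ring. C7-O8 drops to a single bond, and so do C3-C2 and C4-C1, while C2-C4 rises to a double bond. As drawn, from left to right, this step is a hetero-Diels-Alder reaction of a diene with a heterodienophile.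

The saddle point and the minima on both sides were optimised at B3LYP-D3(BJ)/def2-SVP. At the saddle point the reacting atoms form a ring of six atoms, and the shape is endo. Now you have three open questions. How high is the barrier? How far does that number differ from level to level? And what becomes of the reaction energy?

Here the level is B3LYP-D3(BJ)/def2-SVP in the gas phase, energies are told in electronic energy and a barrier is measured from the separated molecules, save where something else is named. For the climb from the two molecules, the calculation gives a barrier of 16.7 kcal/mol above the separated molecules, in electronic energy at B3LYP-D3(BJ)/def2-SVP in the gas phase. For the step as a whole, you get a reaction energy that comes to 3.6 kcal/mol between the separate, relaxed molecules of the two sides, in electronic energy at B3LYP-D3(BJ)/def2-SVP in the gas phase.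

Now keep those same geometries for everything that comes next. Take PBE0-D3(BJ)/def2-TZVP to begin with. What does it say about the climb? You find a barrier of 15.4 kcal/mol above the separated molecules, in electronic energy at PBE0-D3(BJ)/def2-TZVP//B3LYP-D3(BJ)/def2-SVP in the gas phase. For the step as a whole, the calculation now yields a reaction energy that comes to -0.9 kcal/mol between the separate, relaxed molecules of the two sides, in electronic energy at PBE0-D3(BJ)/def2-TZVP//B3LYP-D3(BJ)/def2-SVP in the gas phase. And the shift against the geometry's own level? Going from B3LYP-D3(BJ)/def2-SVP to PBE0-D3(BJ)/def2-TZVP//B3LYP-D3(BJ)/def2-SVP, in electronic energy in the gas phase, lowers the barrier, counted from the separated molecules, by 1.3 kcal/mol.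

Next take ωB97M-V/def2-TZVP. Here the climb appears as a barrier of 16.4 kcal/mol above the separated molecules, in electronic energy at ωB97M-V/def2-TZVP//B3LYP-D3(BJ)/def2-SVP in the gas phase. The two sides of the step are separated by a reaction energy that comes to -2.8 kcal/mol between the separate, relaxed molecules of the two sides, in electronic energy at ωB97M-V/def2-TZVP//B3LYP-D3(BJ)/def2-SVP in the gas phase. What is the shift this time? Going from B3LYP-D3(BJ)/def2-SVP to ωB97M-V/def2-TZVP//B3LYP-D3(BJ)/def2-SVP, in electronic energy in the gas phase, moves the barrier, counted from the separated molecules, by 0.3 kcal/mol: the two values count as about the same.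

One level remains, ωB97X-D/def2-TZVP. What do you see for the climb? On the same geometries the calculation shows a barrier of 20.4 kcal/mol above the separated molecules, in electronic energy at ωB97X-D/def2-TZVP//B3LYP-D3(BJ)/def2-SVP in the gas phase. The step as a whole carries a reaction energy that comes to 2.6 kcal/mol between the separate, relaxed molecules of the two sides, in electronic energy at ωB97X-D/def2-TZVP//B3LYP-D3(BJ)/def2-SVP in the gas phase. And the shift? Going from B3LYP-D3(BJ)/def2-SVP to ωB97X-D/def2-TZVP//B3LYP-D3(BJ)/def2-SVP, in electronic energy in the gas phase, raises the barrier, counted from the separated molecules, by 3.7 kcal/mol.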